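I start with what is drawn. One molecule is `C[C:1]#[N+:9][O-:6]`. C1 carries a methyl group and is triply bonded to N9, which bears a formal positive charge. O6 sits at the end, on N9, with a formal negative charge. The other molecule is `O=[N+]([O-])/[CH:4]=[CH:7]/C1CC1`. C4 carries the nitro group. C7 carries the cyclopropyl group. The two carbons are joined by a double bond.

Now the product, `C[C:1]1=[N:9][O:6][C@H:4]([N+](=O)[O-])[C@H:7]1C1CC1`. I read off the bonds. C1-C7 forms. O6-C4 forms. That makes two new bonds, one at each end of the three-atom unit. C1-N9 drops to a double bond. C7-C4 drops to a single bond. The nitro carbon ends up next to oxygen, and the cyclopropyl carbon next to C1. At the saddle point the reacting atoms form a ring of five atoms.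

The saddle point and the minima on both sides were optimised at B3LYP-D3(BJ)/def2-SVP in the gas phase. Every other level is a single point on those geometries.

What is open? How high is the barrier at the level of the geometries? How does that number differ at each of the three other levels? I need a convention before any energy: unless something else is named, an energy here is an electronic energy at B3LYP-D3(BJ)/def2-SVP in the gas phase, and a barrier is counted from the separated molecules.

I take the shifts before the barriers, and I order the levels by name. The level that keeps the basis set comes next: set against B3LYP-D3(BJ)/def2-SVP, PBE0-D3(BJ)/def2-SVP//B3LYP-D3(BJ)/def2-SVP moves the barrier, counted from the separated molecules, by 0.2 kcal/mol, which counts as about the same, both in electronic energy in the gas phase. Then I turn to another level, with another basis set: set against B3LYP-D3(BJ)/def2-SVP, M06-2X/6-311+G(d,p)//B3LYP-D3(BJ)/def2-SVP raises the barrier, counted from the separated molecules, by 5.1 kcal/mol, both in electronic energy in the gas phase. One level remains: set against B3LYP-D3(BJ)/def2-SVP, ωB97M-V/def2-TZVP//B3LYP-D3(BJ)/def2-SVP raises the barrier, counted from the separated molecules, by 4.4 kcal/mol, both in electronic energy in the gas phase.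

Now the barriers themselves, level by level. For the starting level the calculation finds a 10.4 kcal/mol barrier in electronic energy above the separated molecules at B3LYP-D3(BJ)/def2-SVP in the gas phase. The single point that keeps the basis set yields a 10.1 kcal/mol barrier in electronic energy above the separated molecules at PBE0-D3(BJ)/def2-SVP//B3LYP-D3(BJ)/def2-SVP in the gas phase. Next in my order stands a 15.5 kcal/mol barrier in electronic energy above the separated molecules at M06-2X/6-311+G(d,p)//B3LYP-D3(BJ)/def2-SVP in the gas phase. The remaining single point comes out as a 14.8 kcal/mol barrier in electronic energy above the separated molecules at ωB97M-V/def2-TZVP//B3LYP-D3(BJ)/def2-SVP in the gas phase.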